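Which bonds have to be made and broken in `COC/[C:4]([CH-:6][N+:2]#[C:3]C)=[N:7]\C>>COC[c:4]1[cH:6][n:2][c:3](C)[n:7]1C`? The step drawn here, read from left to right, is a ring closure of a C-imidoyl nitrile ylide to an imidazole. The one new bond is C3-N7, and the drawing marks no bond as broken outright: everything else that changes is a change of bond order. The reactant, `C[C:3]#[N+:2][CH-:6]/[C:4](COC)=[N:7]/C`, is an open chain that runs N7, C4, C6, N2, C3, with a double bond at one end, C4-N7, and a triple bond at the other, C3-N2. As drawn, it carries a positive formal charge on N2 and a negative formal charge on C6, and the molecule as a whole is neutral. C3 bears a methyl group, N7 bears a methyl group, C4 bears a methoxymethyl group, and C6 bears one hydrogen. The product, `COC[c:4]1[cH:6][n:2][c:3](C)[n:7]1C`, is a neutral imidazole whose ring has five atoms, and it is drawn with no formal charges. The new bond C3-N7 joins the two ends of the chain, the carbon of the triple bond to the nitrogen of the double bond. In the drawn product, C3-N2 drops to a double bond, C4-N7 drops to a single bond, and C6-C4 rises to a double bond. Geometries, harmonic frequencies and energies are all computed at B3LYP-D3(BJ)/def2-SVP in the gas phase; in this class one molecule becomes another; both reaction energies are differences between the reactant and the product, each at its lowest located minimum, product side less reactant side; free energies are for ideal gases at 298.15 K, each species at 1 atm. In electronic energy the reaction energy is -64.7 kcal/mol, in free energy -59.1 kcal/mol: this step's correction comes to +5.6 kcal/mol. The correction splits into +2.4 kcal/mol from zero-point energy and thermal enthalpy and +3.2 kcal/mol from the entropy term. Over all 14,077 computed steps in which one molecule becomes another, whatever their class, none larger than 26 non-hydrogen atoms, the middle one of the corrections is 0.0 kcal/mol; four in five stay between -1.7 kcal/mol and +2.8 kcal/mol; for a step whose class is not counted, that gives: the electronic reaction energy as it stands, margin 2.8 kcal/mol. In this class by itself 43 steps are counted: a median correction of +4.9 kcal/mol, with four in five from +4.0 kcal/mol to +5.7 kcal/mol; the step told here stands inside that range. On a further step of the class the estimate of the reaction energy in free energy is its electronic reaction energy plus 4.9 kcal/mol, give or take 0.9 kcal/mol, as far as that range reaches from the median; neither margin says how accurate a reaction energy is at this level: each measures the spread of the correction. Here the rule by the count of molecules leaves -64.7 kcal/mol as it stands, and the calculation gives -59.1 kcal/mol: a gap of 5.6 kcal/mol, outside that rule's margin of 2.8 kcal/mol. By the class's median, -64.7 kcal/mol plus 4.9 kcal/mol, the estimate for this step is -59.8 kcal/mol: a gap of 0.7 kcal/mol to the computed -59.1 kcal/mol, inside the class's margin of 0.9 kcal/mol; the nearer estimate is the class's.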